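Student: How high is the barrier for this step, and how far apart are the reacting atoms at the saddle point?

Tutor: Begin with the drawn structures: `c1(nnn(c1N)-c1cc(ccc1)OC[C:6]#[CH:1])-c1onc(-c2cccs2)n1.c1(ccc([N:3]=[N+:9]=[N-:2])cc1)OC>>[n:2]1[c:6]([cH:1][n:3](-c2ccc(cc2)OC)[n:9]1)COc1cccc(-n2nnc(c2N)-c2onc(-c3sccc3)n2)c1`. On the left, C6 is triple-bonded to C1, and C1 carries the terminal hydrogen. C6 bears a methylene group, which is linked through an ether oxygen to a benzene ring. In the azide, N3 sits on the methoxy-bearing ring, N9 is the central nitrogen and N2 is the terminal one. The product carries a new five-membered ring with three nitrogens in a row. C1-N3 is a new bond, and so is C6-N2. Read left to right, the step is a cycloaddition of an azide to a terminal alkyne that gives the 1,4-triazole.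

Now take someone reasoning from these pictures alone. The forecaster was given the drawings, the changing bonds, the method and the questions, and no number. The forecaster reasoned that azide and alkyne would each have to bend, and that this distortion would be the main cost of the barrier. It judged the alkyne unactivated, and it thought the oxymethylene group should do almost nothing for the barrier. It assumed the para methoxy group would have little effect on a neutral alkyne. It concluded that the barrier should be typical of simple aryl azides and alkynes. On the distances, the forecaster reasoned that N2 would carry the larger orbital coefficient (true of the azide's LUMO but wrong for its HOMO, which is larger on N3) and the negative charge, so that its bond to C6 should be the shorter one. It expected C1-N3 to be the longer, since N3 would be less nucleophilic (a mistake, as the substituted nitrogen is an azide's nucleophilic end) and its lone pair and aryl group would have to reorganise.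

The neural network potential OrbMol v2 gave structures and energies. The potential was fitted to ωB97M-V with def2-TZVPD. Energies and geometries both carry a correction from a small network taught on related steps at the potential's target DFT level. In what follows, barriers are counted from the two partners' complex, as gas-phase electronic energy. The calculation arrives at a barrier of 26.7 kcal/mol. The blind forecast of 24.0 kcal/mol for the barrier turned out 2.7 kcal/mol too low. The step also has a reaction energy of -60.9 kcal/mol between the path's two minima. The start is one located arrangement of the partners, in one conformer, which need not be the lowest.

Now the new bonds. The optimised saddle point has C1-N3 at 2.10 Å. The guess of 2.22 Å for C1-N3 was 0.12 Å too long. Beside it stands C1-N3 measuring 1.35 Å at the path's end. Wiberg bond orders and charges were taken from GFN2-xTB. The transition state shows a C1-N3 bond order of 0.26 at the saddle and a C6-N2 bond order of 0.27. Between the alkyne carbons and the azide nitrogens, the same structure has a C1-C6 bond order of 2.57 and an N9-N2 bond order of 2.09.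

Now C6-N2. Here the computation yields C6-N2 of length 1.36 Å at the product end of the path and C6-N2 measuring 2.15 Å in the transition state. The guess of 2.08 Å for C6-N2 came out 0.07 Å too short.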